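The diene `F/[CH:6]=[CH:2]/[CH:7]=[CH2:8]` carries a fluorine on its end carbon C6, and its other end, C8, is a methylene end. C6 is bonded to C2, C2 to C7, and C7 to C8. The dienophile `CC/[CH:9]=[CH:4]/C=O` has two carbons in its double bond: C4 bears the aldehyde, and C9 bears the ethyl group.

Which bonds can form? Each path forms two new bonds between the molecules, and a ring of six atoms closes. In the meta pairing C8-C4 and C6-C9 form. In the ortho pairing C8-C9 and C6-C4 form. In all of them C7-C2 rises to a double bond, while C8-C7, C2-C6 and C4-C9 each drop to a single bond. Each pairing comes in an endo and an exo form, and the fork has four branches. The endo meta path ends in `CC[C@H]1[C@H](C=O)CC=C[C@@H]1F`, the exo ortho path in `CC[C@@H]1CC=C[C@H](F)[C@H]1C=O`, the exo meta path in `CC[C@H]1[C@@H](F)C=CC[C@@H]1C=O` and the endo ortho path in `CC[C@@H]1CC=C[C@@H](F)[C@H]1C=O`.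

What could one foresee from the structures alone? The forecaster reasoned, probably mistakenly, that C6 would be the more nucleophilic end of the diene, a role that π donation from fluorine should give to the far end, C8. It thought that C6 should pair with C4, the carbon bearing the aldehyde. The forecaster judged that a bond between C6 and C9 would be electronically mismatched. The forecaster expected that both meta paths would lie above both ortho paths. The forecaster argued that the aldehyde would gain extra orbital overlap with C2 and C7 in the endo arrangement. It expected that the exo arrangement would cost a little more, with the ethyl group turned toward the diene. The forecaster expected that endo would come in below exo for each pairing, and that the gap between the pairings would exceed the gap between endo and exo. The barriers would then rise from endo ortho through exo ortho and endo meta to exo meta.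

Unless something else is named, an energy here is an electronic energy at ωB97M-V/def2-TZVP on geometries from B3LYP-D3(BJ)/def2-SVP in the gas phase, and a barrier is counted from the separated molecules. The blind forecast that the barriers would rise in the order the endo ortho path, the exo ortho path, the endo meta path and the exo meta path stays open: the calculation does not settle it: in rising order of the barrier in electronic energy above the separated molecules at ωB97M-V/def2-TZVP//B3LYP-D3(BJ)/def2-SVP in the gas phase: the endo ortho path, 18.6 kcal/mol, and the exo meta path, 18.7 kcal/mol, and the exo ortho path, 18.7 kcal/mol, and the endo meta path, 18.9 kcal/mol, about the same.

How do the two lowest barriers compare? The barrier in electronic energy above the separated molecules at ωB97M-V/def2-TZVP//B3LYP-D3(BJ)/def2-SVP in the gas phase of the endo ortho path and that of the exo meta path lie 0.1 kcal/mol apart, which counts as about the same, and the endo ortho path and the exo meta path lie too close to name a winner. The series as a whole spans a range of 0.3 kcal/mol between the lowest and the highest value of the barrier in electronic energy above the separated molecules at ωB97M-V/def2-TZVP//B3LYP-D3(BJ)/def2-SVP in the gas phase in the series.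

How far have the new bonds come at each transition state? Bond orders are Wiberg bond orders in the IAO basis, at B3LYP-D3(BJ)/def2-SVP.

Start with the endo meta path, where C8-C4 and C6-C9 are the new bonds. C8-C4 at the transition state of the endo meta path, 2.42 Å, is longer than C6-C9, 2.10 Å. C8-C4 stands at 27% of its change in bond order at the transition state of the endo meta path, and C6-C9 stands at 43% of its change in bond order. C6-C9 is further along than C8-C4 at the transition state of the endo meta path.

The exo meta path closes C8-C4 and C6-C9 as well. C6-C9 at the transition state of the exo meta path, 2.07 Å, is shorter than C8-C4, 2.44 Å. C8-C4 stands at 28% of its change in bond order at the transition state of the exo meta path, and C6-C9 stands at 44% of its change in bond order. C6-C9 is further along than C8-C4 at the transition state of the exo meta path.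

On the exo ortho path C8-C9 and C6-C4 are the new bonds. C6-C4 at the transition state of the exo ortho path, 2.51 Å, is longer than C8-C9, 2.05 Å. C8-C9 stands at 47% of its change in bond order at the transition state of the exo ortho path, and C6-C4 stands at 24% of its change in bond order. At the transition state of the exo ortho path, C8-C9 is further along than C6-C4.

The endo ortho path has these two new bonds as well. C8-C9 at the transition state of the endo ortho path, 2.06 Å, is shorter than C6-C4, 2.50 Å. C8-C9 stands at 47% of its change in bond order at the transition state of the endo ortho path, and C6-C4 stands at 22% of its change in bond order. At the transition state of the endo ortho path, C6-C4 is less advanced than C8-C9.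

Where does the saddle point stand along each path? The transition state is early in all four paths.

And the products? The endo meta path comes to a reaction energy of -43.9 kcal/mol in electronic energy between the separate, relaxed molecules of the two sides at ωB97M-V/def2-TZVP//B3LYP-D3(BJ)/def2-SVP in the gas phase on the endo meta path. The exo ortho path has a reaction energy of -42.3 kcal/mol in electronic energy between the separate, relaxed molecules of the two sides at ωB97M-V/def2-TZVP//B3LYP-D3(BJ)/def2-SVP in the gas phase on the exo ortho path. For the exo meta path the calculation has a reaction energy of -42.9 kcal/mol in electronic energy between the separate, relaxed molecules of the two sides at ωB97M-V/def2-TZVP//B3LYP-D3(BJ)/def2-SVP in the gas phase on the exo meta path. The endo ortho path, finally, comes to a reaction energy of -42.6 kcal/mol in electronic energy between the separate, relaxed molecules of the two sides at ωB97M-V/def2-TZVP//B3LYP-D3(BJ)/def2-SVP in the gas phase on the endo ortho path.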